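The case pairs two small molecules, `Br[C:9]([CH:5]=[CH2:2])=[CH2:3]` and `O=C1OCC[C:4]1=[CH2:8]`. In the first, C9 carries the bromine atom and is doubly bonded to the methylene end C3; C9 is joined by a single bond to C5, which is doubly bonded to the other methylene end, C2. In the second, C4 is a member of a five-membered lactone ring and stands next to the carbonyl carbon; its double bond to the methylene carbon C8 lies outside that ring. The methylene end nearest to the bromine is therefore C3, and the alkene carbon without hydrogen is C4.

The product, `O=C1OCC[C@@:4]12[CH2:3][C:9](Br)=[CH:5][CH2:2][CH2:8]2`, shows how the ends are matched. C2-C8 forms and C3-C4 forms. C2-C5, C9-C3 and C8-C4 each drop to a single bond, while C5-C9 rises to a double bond that still bears the bromine at C9. C4 ends up shared by the lactone and a new carbocycle, so the product is a spiro compound with a stereocentre at C4. At the saddle point the reacting atoms form a ring of six atoms, and the arrangement located is the exo one. The saddle point and the minima on both sides were optimised at B3LYP-D3(BJ)/def2-SVP; every other level treated below is a single point on those structures.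

How high is the barrier at the level that supplied the structures, and how does the number differ when other levels evaluate the same structures? On conventions, what follows is electronic energy at B3LYP-D3(BJ)/def2-SVP in the gas phase wherever nothing else is named, with each barrier counted from the separated molecules. For this cycloaddition the optimisation level yields a barrier in electronic energy above the separated molecules at B3LYP-D3(BJ)/def2-SVP in the gas phase that comes to 9.4 kcal/mol. The accompanying energy balance is a reaction energy of -48.3 kcal/mol in electronic energy between the separate, relaxed molecules of the two sides at B3LYP-D3(BJ)/def2-SVP in the gas phase.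

The next level in the series returns a barrier in electronic energy above the separated molecules at M06-2X/6-31G(d)//B3LYP-D3(BJ)/def2-SVP in the gas phase that comes to 12.1 kcal/mol. Set against the starting value, in electronic energy in the gas phase, the change from B3LYP-D3(BJ)/def2-SVP to M06-2X/6-31G(d)//B3LYP-D3(BJ)/def2-SVP raises the barrier, counted from the separated molecules, by 2.7 kcal/mol. Its counterpart for the whole step is a reaction energy of -54.0 kcal/mol in electronic energy between the separate, relaxed molecules of the two sides at M06-2X/6-31G(d)//B3LYP-D3(BJ)/def2-SVP in the gas phase.

Two further levels share a functional and differ in basis set. With the first of them the calculation finds a barrier in electronic energy above the separated molecules at ωB97X-D/def2-SVP//B3LYP-D3(BJ)/def2-SVP in the gas phase that comes to 13.5 kcal/mol, and in electronic energy in the gas phase, the change from B3LYP-D3(BJ)/def2-SVP to ωB97X-D/def2-SVP//B3LYP-D3(BJ)/def2-SVP raises the barrier, counted from the separated molecules, by 4.1 kcal/mol. With the second, the result is a barrier in electronic energy above the separated molecules at ωB97X-D/def2-TZVP//B3LYP-D3(BJ)/def2-SVP in the gas phase that comes to 16.9 kcal/mol, and in electronic energy in the gas phase, the change from B3LYP-D3(BJ)/def2-SVP to ωB97X-D/def2-TZVP//B3LYP-D3(BJ)/def2-SVP raises the barrier, counted from the separated molecules, by 7.5 kcal/mol. The reaction energies of this pair are a reaction energy of -56.5 kcal/mol in electronic energy between the separate, relaxed molecules of the two sides at ωB97X-D/def2-SVP//B3LYP-D3(BJ)/def2-SVP in the gas phase and a reaction energy of -49.3 kcal/mol in electronic energy between the separate, relaxed molecules of the two sides at ωB97X-D/def2-TZVP//B3LYP-D3(BJ)/def2-SVP in the gas phase.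

What does the remaining level give for the same saddle point? Its single points lead to a barrier in electronic energy above the separated molecules at ωB97M-V/def2-TZVP//B3LYP-D3(BJ)/def2-SVP in the gas phase that comes to 16.4 kcal/mol. For the step as a whole it gives a reaction energy of -49.4 kcal/mol in electronic energy between the separate, relaxed molecules of the two sides at ωB97M-V/def2-TZVP//B3LYP-D3(BJ)/def2-SVP in the gas phase. As for the difference from the optimisation level, in electronic energy in the gas phase, the change from B3LYP-D3(BJ)/def2-SVP to ωB97M-V/def2-TZVP//B3LYP-D3(BJ)/def2-SVP raises the barrier, counted from the separated molecules, by 7.0 kcal/mol.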